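The forecaster had before it the two drawn molecules, the list of bonds that change, and the method by which the answer would be obtained; it had no energy, no geometry and no orbital data. The reaction reads `[CH:6]#[N+:9][NH-:8].C[C:4](C)=[CH:3]C=O>>C[C:4]1(C)[NH:8][N:9]=[CH:6][C@@H:3]1C=O`. From the drawing alone, C6-C3 forms and N8-C4 forms, and a ring of five atoms appears in the product `C[C:4]1(C)[NH:8][N:9]=[CH:6][C@@H:3]1C=O`. For the naming that is used below, partner A is `[CH:6]#[N+:9][NH-:8]`, which bears C6, N8 and N9, and partner B is `C[C:4](C)=[CH:3]C=O`, which bears C3 and C4. C4 carries two methyl groups, and C3 carries the aldehyde group.

The forecaster reasoned that the carbon end of the three-atom unit would be its most nucleophilic site. It reasoned that this carbon would therefore attack its alkene carbon readily, so that the new carbon-carbon contact should already be short at the saddle point. The nitrogen end was thought to be the less reactive one, and the forecaster expected its contact with the dimethyl-bearing carbon to stay long. On the energy, the forecaster argued that a high filled orbital on one molecule and a carbonyl-conjugated alkene on the other should leave a small orbital gap. It expected the barrier to be kept down by that gap, but it thought that the two methyl groups and the neighbouring aldehyde group would push the barrier up again. The forecaster pictured a transition state in which both reactants would still be largely intact, that is, an early one.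

The geometry comes before the energies. The optimised saddle point is a ring of five reacting atoms, with the aldehyde carbonyl group s-cis to the reacting C3-C4 double bond, and with a single imaginary frequency of 382i cm-1. In that structure the carbon-carbon contact appears as C6-C3 at 2.40 Å at the transition state, against C6-C3 at 1.51 Å at the product end of the path. On this distance, the blind forecast of 2.15 Å for C6-C3 at the transition state came out 0.25 Å too short. The other contact of the ring stands as N8-C4 at 2.23 Å, and the path ends with N8-C4 at 1.49 Å at the product end of the path. The blind forecast of 2.50 Å for N8-C4 at the transition state came out 0.27 Å too long.

How much bonding these distances carry is a separate question, and it needs a definition: bond orders are Wiberg bond orders in the IAO basis and charges are IAO charges, at B3LYP-D3(BJ)/def2-SVP. By that definition, C6-C3 has made 22% of its change in bond order at the transition state, and N8-C4 has made 29% of its change in bond order. For the pair as a whole, the two forming bonds have made 26% of their change in bond order on average. The motion along the reaction coordinate can be divided in the same way: of the stretching of the two forming bonds in the imaginary mode, C6-C3 makes up 52%. Regarding the place of the saddle point on the path, the blind forecast that the transition state would be early holds: the transition state is early.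

The orbital argument can be set beside computed values. The calculation finds a gap of 4.8 eV from the HOMO of partner A to the LUMO of partner B at B3LYP-D3(BJ)/def2-SVP, and in the opposite direction a gap of 6.1 eV from the HOMO of partner B to the LUMO of partner A at B3LYP-D3(BJ)/def2-SVP. As for the flow of charge between the molecules, partner A has given up 0.08 e of charge at the transition state.

The energies remain, and their convention is stated once: what follows is electronic energy at ωB97M-V/def2-TZVP on geometries from B3LYP-D3(BJ)/def2-SVP in the gas phase wherever nothing else is named, with each barrier counted from the separated molecules. A decomposition is available at the level of the geometry, where the 12.4 kcal/mol of electronic energy to distort partner A, the 5.8 kcal/mol of electronic energy to distort partner B and the electronic interaction energy of -15.0 kcal/mol between them add up to the barrier of 3.2 kcal/mol in electronic energy above the separated molecules at B3LYP-D3(BJ)/def2-SVP in the gas phase. The overall change from reactants to the ring is a reaction energy in electronic energy between the separate, relaxed molecules of the two sides at ωB97M-V/def2-TZVP//B3LYP-D3(BJ)/def2-SVP in the gas phase that comes to -64.7 kcal/mol. The climb to the saddle point comes out as a barrier in electronic energy above the separated molecules at ωB97M-V/def2-TZVP//B3LYP-D3(BJ)/def2-SVP in the gas phase that comes to 6.2 kcal/mol. Against that value, the blind forecast of 12.0 kcal/mol for the barrier in electronic energy above the separated molecules at ωB97M-V/def2-TZVP//B3LYP-D3(BJ)/def2-SVP in the gas phase came out 5.8 kcal/mol too high.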